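`CC(C)/[CH:2]=[CH:4]/[CH2:9][SiH2:3]C>>CC(C)[C@@H:2]([SiH2:3]C)[CH:4]=[CH2:9]`

`C[SiH2:3][CH2:9]/[CH:4]=[CH:2]/c1ccc(F)cc1>>C[SiH2:3][C@H:2](c1ccc(F)cc1)[CH:4]=[CH2:9]`

Each of the two reactions drawn here, read from left to right, is a 1,3-silyl shift of an allylsilane.

The single change between the two structures is the group on C2: an isopropyl group in the isopropyl member, a 4-fluorophenyl group in the 4-fluorophenyl member. The rest of the two reactants is identical. Si3 carries one methyl group and two hydrogens and is bonded to the methylene carbon C9. C9 is bonded to C4, and C4 is joined to C2 by a double bond drawn trans. In both members, Si3-C2 forms and Si3-C9 breaks. C4-C2 drops to a single bond, and C9-C4 rises to a double bond. The varied group therefore stands directly on an atom that gains a bond, at the far end of the three-carbon chain from C9, and it stays bonded to C2 from reactant to product. In the 4-fluorophenyl member, the fluorine stands para to the ring carbon bonded to C2. Each product has a terminal methylene end at C9, doubly bonded to C4. Its C2 is a stereogenic carbon bearing one hydrogen, the silyl group, the vinyl group made of C4 and C9, and the varied group.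

Electronic energy and the gas phase hold for every barrier here; the geometries come from B3LYP-D3(BJ)/def2-SVP for both levels; the two barriers have one kind of zero: the reactant at its lowest located minimum; at 1.0 kcal/mol or less a gap counts as too close to call. For the isopropyl member the barrier at M06-2X/def2-TZVP is 46.4 kcal/mol, for the 4-fluorophenyl member it is 45.3 kcal/mol: the two lie 1.1 kcal/mol apart, and the 4-fluorophenyl member has the lower barrier. At ωB97M-V/def2-TZVP one finds a barrier of 47.7 kcal/mol for the isopropyl member and of 47.1 kcal/mol for the 4-fluorophenyl member; at 0.6 kcal/mol apart the two are too close to call. With the change of level the isopropyl member's barrier moves by +1.3 kcal/mol and the 4-fluorophenyl member's by +1.8 kcal/mol; with its sign, as the 4-fluorophenyl member's barrier less the isopropyl member's, the gap reads -1.1 kcal/mol and then -0.6 kcal/mol: a move of 0.5 kcal/mol. For the 245 pairs counted in this class, which 186 reactions make up, the sizes of the moves have these medians: 1.4 kcal/mol for a barrier, 0.2 kcal/mol for a gap; for eight of ten gaps the move is 0.6 kcal/mol or less; among the 153 pairs with a called gap at M06-2X/def2-TZVP the order is the same at ωB97M-V/def2-TZVP for 140, the other way round for none and too close to call for 13; this pair is among those counted. With a further pair of the class in view, the gap at M06-2X/def2-TZVP stands for the gap at ωB97M-V/def2-TZVP, give or take 0.6 kcal/mol in eight cases of ten; a barrier by itself moves by 1.4 kcal/mol in the median, at least twice as far as a gap (0.2 kcal/mol); how true either level is lies outside these numbers. This pair's own move of the gap, 0.5 kcal/mol, lies within the 0.6 kcal/mol of eight in ten; the 4-fluorophenyl member has the lower barrier at M06-2X/def2-TZVP; at ωB97M-V/def2-TZVP the two are too close to call.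

How often such an estimate holds was counted on some computed cases of the class; for further cases it may hold less often.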